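I start from the bonds in `COC[C:4]#[N+:5][S-:7].C1C[C:1](=[O:8])CCO1>>COC[C:4]1=[N:5][S:7][O:8][C:1]12CCOCC2`. C4-C1 has to form. S7-O8 has to form. C1-O8 is a double bond on the left and drops to a single bond. C4-N5 is a triple bond on the left and a double bond on the right. No bond breaks outright.

Now the atoms. C4 carries the methoxymethyl group. N5 bears the formal plus charge and S7 the formal minus charge. C1 belongs to a six-membered ring that also holds one ether oxygen. In the product, `COC[C:4]1=[N:5][S:7][O:8][C:1]12CCOCC2`, the atoms C4, N5, S7, O8 and C1 make up a five-membered ring. C1 then belongs to two rings.

The step drawn here, read from left to right, is a 1,3-dipolar cycloaddition of a nitrile sulfide to a carbonyl group. This way round is one of two ways in which these two partners could add; calculation alone does not settle which way such partners take in an experiment.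

I have one saddle point to look at, and its geometry comes from B3LYP-D3(BJ)/def2-SVP. The minima on both sides were optimised there too. Every other level I meet is a single point on those geometries. What is open? How high is the barrier? How far does that number differ from level to level? What is the reaction energy at each level?

The level is B3LYP-D3(BJ)/def2-SVP in the gas phase, the energies are given in electronic energy and a barrier is counted from the separated molecules, unless something else is named. I begin at the geometry's own level. The step has a 15.0 kcal/mol barrier in electronic energy above the separated molecules at B3LYP-D3(BJ)/def2-SVP in the gas phase. Across the whole step comes a reaction energy of -17.4 kcal/mol in electronic energy between the separate, relaxed molecules of the two sides at B3LYP-D3(BJ)/def2-SVP in the gas phase. At B3LYP-D3(BJ)/def2-SVP, in electronic energy, the D3(BJ) dispersion term lowers the barrier, counted from the separated molecules, by 8.8 kcal/mol.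

Now I keep the geometries and take that term away. The step then has a 23.8 kcal/mol barrier in electronic energy above the separated molecules at B3LYP/def2-SVP//B3LYP-D3(BJ)/def2-SVP in the gas phase. The two sides are set apart by a reaction energy of -8.5 kcal/mol in electronic energy between the separate, relaxed molecules of the two sides at B3LYP/def2-SVP//B3LYP-D3(BJ)/def2-SVP in the gas phase.

Next I hold the structures fixed and change functional and basis set in one move. The saddle point comes out with a 20.5 kcal/mol barrier in electronic energy above the separated molecules at M06-2X/6-31G(d)//B3LYP-D3(BJ)/def2-SVP in the gas phase. The two sides come out with a reaction energy of -22.9 kcal/mol in electronic energy between the separate, relaxed molecules of the two sides at M06-2X/6-31G(d)//B3LYP-D3(BJ)/def2-SVP in the gas phase. Set against B3LYP-D3(BJ)/def2-SVP, M06-2X/6-31G(d)//B3LYP-D3(BJ)/def2-SVP raises the barrier, counted from the separated molecules, by 5.5 kcal/mol; both barriers are in electronic energy in the gas phase.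

The last level returns to the basis set of the geometry's own level and changes the functional. The step has a 19.2 kcal/mol barrier in electronic energy above the separated molecules at ωB97X-D/def2-SVP//B3LYP-D3(BJ)/def2-SVP in the gas phase. Across the whole step I write down a reaction energy of -21.8 kcal/mol in electronic energy between the separate, relaxed molecules of the two sides at ωB97X-D/def2-SVP//B3LYP-D3(BJ)/def2-SVP in the gas phase. Set against B3LYP-D3(BJ)/def2-SVP, ωB97X-D/def2-SVP//B3LYP-D3(BJ)/def2-SVP raises the barrier, counted from the separated molecules, by 4.2 kcal/mol; both barriers are in electronic energy in the gas phase.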